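`O=c1o[cH:1][cH:8][cH:5][c:6]1C(F)(F)F.FC(F)(F)[C:3]#[CH:2]>>O=C1O[C@@H:1]2[CH:8]=[CH:5][C@@:6]1(C(F)(F)F)[C:3](C(F)(F)F)=[CH:2]2`

`O=c1o[cH:1][cH:8][cH:5][c:6]1C(F)(F)F.C1CC1[C:3]#[CH:2]>>O=C1O[C@@H:1]2[CH:8]=[CH:5][C@@:6]1(C(F)(F)F)[C:3](C1CC1)=[CH:2]2`

The pair shown is made of two reactions of a single class: from left to right as drawn, a Diels-Alder reaction of a 2-pyrone with an alkyne each time.

One group separates the two drawings: on C3 of the alkyne, the trifluoromethyl member carries a trifluoromethyl group and the cyclopropyl member a cyclopropyl group. Each left-hand side holds two molecules. The pyrone has the ring oxygen on C1, then C8, C5 and C6 in turn around the ring, with a trifluoromethyl group of its own on C6; this group belongs to both members and is not the one that varies. The terminal alkyne has a hydrogen on C2 and the varied group on C3. Each right-hand side is a single molecule, a bridged bicyclic lactone with a new six-membered carbon ring. For both members, C6-C3 forms and C1-C2 forms. No bond is lost outright. C3-C2, a triple bond on the left, is a double bond on the right. C6-C5 drops to a single bond, C8-C1 drops to a single bond, and C5-C8 rises to a double bond. The ring oxygen and the carbonyl carbon now bridge C1 and C6. On the left-hand side, the varied group sits on C3, an atom whose bonds change. On the right-hand side it sits on the same atom, which now holds the new bond to C6 and the double bond to C2.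

Both reaction energies are defined alike: the difference between the separate, relaxed molecules of the two sides, with the left-hand side subtracted; two reaction energies within 1.0 kcal/mol of each other are too close to call; otherwise the more negative one is named as the lower; reactants and products keep their gas-phase structures, and the solvent model is applied to these in a single-point calculation; only the medium changes; the reaction energies stay electronic and at B3LYP-D3(BJ)/def2-SVP.

Taken in the gas phase, the reaction energy is -39.7 kcal/mol in the trifluoromethyl member's case and -37.6 kcal/mol in the cyclopropyl member's, so that the trifluoromethyl member lies 2.1 kcal/mol lower.

In a conductor-like polarizable continuum model of acetonitrile, -37.8 kcal/mol is computed as the reaction energy of the trifluoromethyl member, -34.6 kcal/mol as that of the cyclopropyl member: the trifluoromethyl member is lower in reaction energy by 3.2 kcal/mol.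

The difference, the cyclopropyl member's reaction energy less the trifluoromethyl member's, is itself a reaction energy: that of a formal exchange, the cyclopropyl member's reaction run forwards and the trifluoromethyl member's run backwards.

The step from the gas phase to the conductor-like model of acetonitrile changes the reaction energy of the trifluoromethyl member by +1.9 kcal/mol and that of the cyclopropyl member by +3.0 kcal/mol; the difference was +2.1 kcal/mol and becomes +3.2 kcal/mol: a change of 1.1 kcal/mol.

For 533 pairs from 315 reactions of the class, 0.5 kcal/mol is the median size of a difference's change, 2.0 kcal/mol that of a reaction energy's shift; in eight pairs out of ten the change is 0.9 kcal/mol or less; a lower member is named in the gas phase in 414 pairs; in the conductor-like model of acetonitrile that member stays lower in 383, gives way in none, and the call is too close in 31; this pair was itself counted.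

In the case of one more pair from this class, take the difference as it stands in the gas phase and use that value in the conductor-like model of acetonitrile: eight pairs out of ten stay within 0.9 kcal/mol; in 383 of the 414 ranked pairs the lower member stays the same; single reaction energies are shifted at least twice as much, 2.0 kcal/mol against 0.5 kcal/mol in the median; agreement between the two settings is counted; the accuracy of the continuum model is a separate matter.

In this pair the difference changes by 1.1 kcal/mol, outside the rule's 0.9 kcal/mol; the trifluoromethyl member stays the lower member, in the gas phase and in the conductor-like model of acetonitrile.

How often such an estimate holds was counted on some computed cases of the class; for further cases it may hold less often.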